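The forecaster could see the two drawn structures, the list of bonds that change, and the way the energy would be defined; no number of the calculation was available to it. The structures are quickly read. The reactant `c1cncnc1` is a six-membered ring with two nitrogen atoms, and the product `[c-]1ccnc[nH+]1` keeps that ring. In the labelled reaction `c1c[cH:3][n:7]cn1>>c1c[c-:3][nH+:7]cn1` the hydrogen H3 leaves C3 and arrives on the adjacent ring atom N7. C3-H3 breaks and N7-H3 forms, and the drawn product carries a formal negative charge on C3 and a formal positive charge on N7. The reacting atoms C3, H3 and N7 make up a ring of three atoms at the saddle point, and no second molecule takes part.

From this the forecaster reasoned that the hydrogen would have to bridge both ring atoms at an uncomfortable angle. It also expected the ring's electronic sextet to be disturbed as negative charge gathered on C3, which was a mistake: that charge sits in an in-plane lone pair and leaves the sextet intact. Both effects, the forecaster argued, should push the barrier up. The forecaster held that the second ring nitrogen might steady the charge on C3 somewhat, and that the lone pair on N7 would make a reasonable acceptor. The forecaster judged that the product would lie well above the reactant, so the transition state should look like the product. The bond from carbon to hydrogen was therefore expected to be considerably stretched, and the bond from nitrogen to hydrogen was expected to be close to its final length.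

The calculated geometry comes next. The calculation gives C3-H3 measuring 1.10 Å at the reactant end of the path, and N7-H3 measuring 1.02 Å at the product end of the path. Between these ends the path has a single stage, and its saddle point shows 1.19 Å for N7-H3 and 1.36 Å for C3-H3 at the transition state. A convention is needed for the electronic description: by bond order is meant the Wiberg bond order in the IAO basis, by charge the IAO charge, at B3LYP-D3(BJ)/def2-SVP. The calculation then gives an N7-H3 bond order of 0.46 at the transition state and a C3-H3 bond order of 0.39. On this scale the two forming and breaking bonds have made 55% of their change in bond order on average. The charges at the start are 0.02 e on C3 at the reactant end of the path, 0.15 e on H3 and -0.29 e on N7. At the saddle point the calculation finds -0.20 e on C3 at the transition state, 0.35 e on H3 and -0.30 e on N7.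

For the energies, unless something else is named, an energy here is an electronic energy at ωB97M-V/def2-TZVP on geometries from B3LYP-D3(BJ)/def2-SVP in the gas phase, and a barrier is counted from the minimum at the reactant end of the path. The calculation gives an 87.9 kcal/mol barrier in electronic energy above the minimum at the reactant end of the path at ωB97M-V/def2-TZVP//B3LYP-D3(BJ)/def2-SVP in the gas phase. For the step as a whole it gives a reaction energy of 41.5 kcal/mol in electronic energy between the minima at the two ends of the path at ωB97M-V/def2-TZVP//B3LYP-D3(BJ)/def2-SVP in the gas phase.

The guesses can now be taken one at a time. On the forming bond, the blind forecast of 1.25 Å for N7-H3 at the transition state came out 0.06 Å too long, which counts as a hit. On the breaking bond, the forecast of 1.40 Å for C3-H3 came out 0.04 Å too long, which counts as a hit. On the character of the saddle point, the blind forecast that the transition state would be late does not hold: this is a central transition state. On the energy, the blind forecast of 74.0 kcal/mol for the barrier in electronic energy above the minimum at the reactant end of the path at ωB97M-V/def2-TZVP//B3LYP-D3(BJ)/def2-SVP in the gas phase came out 13.9 kcal/mol too low.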